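I start with the ring of the reacting atoms at the saddle point: it has six atoms. Here is the step as drawn: `C/[CH:5]=[CH:9]\[CH:1]=[CH2:4].Fc1cc(F)cc([CH:8]=[O:7])c1>>C[C@H:5]1[CH:9]=[CH:1][CH2:4][C@H:8](c2cc(F)cc(F)c2)[O:7]1`. As drawn, from left to right, this step is a hetero-Diels-Alder reaction of a diene with a heterodienophile.

I read the labels. The four-carbon chain runs C4, C1, C9, C5, and C5 carries the methyl group. C8 is the carbonyl carbon, it carries the benzene ring with two fluorines, and O7 is its oxygen. So the six atoms are C4, C1, C9, C5, O7 and C8. C4-C8 forms. C5-O7 forms. C1-C9 rises to a double bond. C4-C1 drops to a single bond, and so does C9-C5. C8-O7 drops to a single bond. The transition state is endo.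

Now I write down what is open. How high is the barrier? What is the reaction energy? How far do those numbers differ from level to level?

I fix the structures first. The saddle point and the minima on both sides were optimised at B3LYP-D3(BJ)/def2-SVP. Every other level I use is a single point on those structures. The level is B3LYP-D3(BJ)/def2-SVP in the gas phase, the energies are given in electronic energy and a barrier is counted from the separated molecules, unless something else is named. For the height, the calculation gives a barrier that comes to 21.3 kcal/mol above the separated molecules, in electronic energy at B3LYP-D3(BJ)/def2-SVP in the gas phase. Between the two sides I find a -24.4 kcal/mol reaction energy between the separate, relaxed molecules of the two sides, in electronic energy at B3LYP-D3(BJ)/def2-SVP in the gas phase.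

I take the basis sets next. The first change brings a barrier that comes to 24.9 kcal/mol above the separated molecules, in electronic energy at B3LYP-D3(BJ)/def2-TZVP//B3LYP-D3(BJ)/def2-SVP in the gas phase. With it comes a -18.1 kcal/mol reaction energy between the separate, relaxed molecules of the two sides, in electronic energy at B3LYP-D3(BJ)/def2-TZVP//B3LYP-D3(BJ)/def2-SVP in the gas phase. Going from B3LYP-D3(BJ)/def2-SVP to B3LYP-D3(BJ)/def2-TZVP//B3LYP-D3(BJ)/def2-SVP, in electronic energy in the gas phase, raises the barrier, counted from the separated molecules, by 3.6 kcal/mol.

I move to another basis set. Now I write down a barrier that comes to 30.8 kcal/mol above the separated molecules, in electronic energy at B3LYP/6-31G(d)//B3LYP-D3(BJ)/def2-SVP in the gas phase. Beside it stands a -17.1 kcal/mol reaction energy between the separate, relaxed molecules of the two sides, in electronic energy at B3LYP/6-31G(d)//B3LYP-D3(BJ)/def2-SVP in the gas phase. Going from B3LYP-D3(BJ)/def2-SVP to B3LYP/6-31G(d)//B3LYP-D3(BJ)/def2-SVP, in electronic energy in the gas phase, raises the barrier, counted from the separated molecules, by 9.5 kcal/mol.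

Then the functionals, on the basis set of the geometry's own level. The first of them yields a barrier that comes to 19.4 kcal/mol above the separated molecules, in electronic energy at PBE0-D3(BJ)/def2-SVP//B3LYP-D3(BJ)/def2-SVP in the gas phase. For the two sides I note a -33.1 kcal/mol reaction energy between the separate, relaxed molecules of the two sides, in electronic energy at PBE0-D3(BJ)/def2-SVP//B3LYP-D3(BJ)/def2-SVP in the gas phase. Going from B3LYP-D3(BJ)/def2-SVP to PBE0-D3(BJ)/def2-SVP//B3LYP-D3(BJ)/def2-SVP, in electronic energy in the gas phase, lowers the barrier, counted from the separated molecules, by 1.9 kcal/mol.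

One functional remains. It yields a barrier that comes to 24.8 kcal/mol above the separated molecules, in electronic energy at ωB97X-D/def2-SVP//B3LYP-D3(BJ)/def2-SVP in the gas phase. For the two sides I note a -30.9 kcal/mol reaction energy between the separate, relaxed molecules of the two sides, in electronic energy at ωB97X-D/def2-SVP//B3LYP-D3(BJ)/def2-SVP in the gas phase. Going from B3LYP-D3(BJ)/def2-SVP to ωB97X-D/def2-SVP//B3LYP-D3(BJ)/def2-SVP, in electronic energy in the gas phase, raises the barrier, counted from the separated molecules, by 3.5 kcal/mol. Outside that comparison, ωB97M-V/def2-TZVP, which benchmarks usually find more accurate, gives this step a barrier of 26.6 kcal/mol and a reaction energy of -27.2 kcal/mol on the same geometries.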